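For the step `[H]/N=[CH:3]/[N+:7]([O-:6])=[CH:1]\C>>[H]/N=[CH:3]/[O:6]/[N:7]=[CH:1]/C`, how far apart do two calculations place the barrier, where does this step stand among its like, and what is to be allowed for on a next step of the same kind? C3-O6 has to be made and C3-N7 has to be broken. A carbon-oxygen bond forms and a carbon-nitrogen bond breaks: this step and the other members of its class, steps that start from one molecule, taken from a public data set and computed anew, share this pattern of bonds. In the steps of one class the same bonds change and the same ones share an atom; the members have at most 10 non-hydrogen atoms. The reactant is a nitrone, a neutral molecule drawn with two formal charges: N7 carries the positive charge and O6, its single-bonded neighbour, carries the negative one. N7 has three neighbours, O6, C3 and C1, and its bond to C1 is drawn double. C1 bears a methyl group and one hydrogen. C3 bears one hydrogen and is doubly bonded to an imine nitrogen, which carries a hydrogen of its own. O6 and C3 share N7 as a neighbour in the reactant and are not bonded to each other. The product is drawn with no formal charges: the new C3-O6 bond makes O6 the bridge between C3 and N7, and N7 now has two neighbours, O6 and C1. The geometries come from B3LYP-D3(BJ)/def2-SVP; the barriers, electronic energies in the gas phase, count from the minimum at the reactant end of the path. At M06-2X/def2-TZVP this step's barrier is 35.8 kcal/mol, at ωB97M-V/def2-TZVP 35.5 kcal/mol: a move by -0.3 kcal/mol. The class's own record, 145 steps computed alike: a median move of -2.1 kcal/mol, eight of ten from -3.2 kcal/mol to +0.1 kcal/mol: this step lies inside that span. Here the allowance outweighs the class's median move, -2.1 kcal/mol; the barrier at ωB97M-V/def2-TZVP of a next step computed alike is estimated by its barrier at M06-2X/def2-TZVP with the class's median added, give or take 2.2 kcal/mol: the sum lay that near in eight of ten or more of the steps counted. Left as it stands, this step's 35.8 kcal/mol at M06-2X/def2-TZVP lies 0.3 kcal/mol from its barrier at ωB97M-V/def2-TZVP; once the median is added the distance is 1.8 kcal/mol (the sum: 33.7 kcal/mol): within the allowance; for this one step adding the median widens the miss. The 145 steps counted include this step.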